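What the forecaster could see was the pair of drawn structures, the list of bonds that change, the method and the medium; what it could see nothing of was any number from the calculation. The reactant is `C[C:8](=O)[C:9](N)(N)[N:3]1O[CH2:1]1`, and the product is `C[C:8](=O)[CH2:1]O[N:3]=[C:9](N)N`. In the reactant N3 sits in a three-membered ring with an oxygen atom and the methylene carbon C1, and N3 is also bonded to C9, which bears two amino groups and the acetyl carbon C8. In the product C1 is bonded to C8, the oxygen atom links C1 to N3, and the acetyl group has left C9. Between the two drawings C9-C8 breaks, C1-N3 breaks and C1-C8 forms, while C9-N3 rises to a double bond. The four labelled atoms make up a ring of four at the saddle point.

On the height of the barrier the forecaster reasoned from two sides. It reasoned that opening the small ring would release energy and so ease the climb. The forecaster argued that the two amino groups would stabilise the emerging double bond to N3, and that part of this help should be felt at the saddle point. The forecaster thought that the carbonyl oxygen would help C8 to accept the incoming carbon. Against this, the forecaster judged that a four-centre arrangement would suffer from poor orbital alignment, and that a methylene carbon bearing oxygen should be a reluctant migrating group. On the look of the transition state, the forecaster expected a strongly energy-releasing step and reasoned that the saddle point should therefore not come late. It reasoned that the tight four-centre geometry would force the forming and breaking bonds into like partial character, so it guessed a central transition state. The forecaster expected the new bond to C8 to be the longer of the two contacts of C1.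

The geometry comes before the energies. The saddle point of the calculation shows lengths of 1.81 Å for C9-C8 and 1.88 Å for C1-N3 and 2.06 Å for C1-C8 at the transition state. For the electronic description, the bond orders are of Wiberg's kind, in the IAO basis and the charges are IAO charges, at B3LYP-D3(BJ)/def2-SVP on the data set's geometries. By that count the calculation gives C9-C8 with a bond order of 0.53 at the transition state, C1-N3 with a bond order of 0.34 and C1-C8 with a bond order of 0.44. The fourth bond of the ring appears as C9-N3 with a bond order of 1.14. On how much of its change each contact of C1 has made: C1-N3 has made 67% of its change in bond order, and C1-C8 has made 46% of its change in bond order. For the bond to the acetyl group, C9-C8 has made 41% of its change in bond order. Averaged, the three forming and breaking bonds have made 51% of their change in bond order on average.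

The question of height needs a convention: the level is B3LYP-D3/TZVP in the gas phase and the energies are given in electronic energy, unless something else is named; a barrier is counted from the reactant as the data set optimised it on its own. The RGD1 data set gives the energies, at B3LYP-D3/TZVP; ours, on the set's geometries, are the bond orders and charges, at B3LYP-D3(BJ)/def2-SVP; the set assigned the saddle point to this reaction with a trained classifier, and it reports no path followed from it at a DFT level. The data set lists this step in the opposite direction: the side told here as the reactant is the one that it lists as the product, and the barrier told here is counted from the data set's own energies of the saddle point and of that side. The calculation gives a barrier in electronic energy at B3LYP-D3/TZVP in the gas phase (above the reactant as the data set optimised it on its own) that comes to 79.8 kcal/mol. Between the two sides it gives a reaction energy of -34.5 kcal/mol in electronic energy at B3LYP-D3/TZVP in the gas phase (between the molecules of the two sides, each as the data set optimised it on its own). For the way back the calculation gives a reverse barrier in electronic energy at B3LYP-D3/TZVP in the gas phase (above the product as the data set optimised it on its own) that comes to 114.3 kcal/mol.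

The verdicts can now be set out item by item. On the barrier: the blind forecast of 32.0 kcal/mol for the barrier in electronic energy at B3LYP-D3/TZVP in the gas phase (above the reactant as the data set optimised it on its own) lies 47.8 kcal/mol under the calculated value. On the character of the saddle point: the blind forecast that the transition state would be central holds: this is a central transition state. On the breaking ring bond: the blind forecast of 2.05 Å for C1-N3 at the transition state is 0.17 Å longer than the calculated value. On the forming carbon-carbon bond: the forecast of 2.15 Å for C1-C8 is 0.09 Å longer than the calculated value and counts as a hit.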